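The bonds to be made and broken stand in the drawing itself, `CC(=O)[C:4](=[CH2:7])[CH2:5][O:2][C:9]#[N:1]>>CC(=O)[C:4]([CH2:7][N:1]=[C:9]=[O:2])=[CH2:5]`: N1-C7 forms and O2-C5 breaks. As drawn, from left to right, this step is a [3,3]-sigmatropic rearrangement of an allylic cyanate or thiocyanate to an isocyanate or isothiocyanate. The reactant is an open-chain cyanate: the methylene carbon C5 holds O2, O2 holds the cyano carbon C9, and C9 ends in N1 by a triple bond. C5 is attached to C4, which carries an acetyl group, no hydrogen, and a double bond to the terminal methylene carbon C7. The product is an open-chain isocyanate, with N1 on C7 and the chain N1, C9, O2 drawn with two cumulated double bonds. C9-O2 rises to a double bond, and N1-C9, triple in the reactant, is a double bond in the product. C4-C7 drops to a single bond and C5-C4 rises to a double bond, and C5 is the terminal methylene carbon of the product. One set of geometries, optimised at B3LYP-D3(BJ)/def2-SVP, serves both levels; reaction energies are differences between the reactant and the product, each at its lowest located minimum; electronic energies in the gas phase are used throughout. From B3LYP-D3(BJ)/def2-SVP to ωB97M-V/def2-TZVP this step's reaction energy goes from -32.2 kcal/mol to -27.8 kcal/mol: a shift of +4.4 kcal/mol. For this class (378 counted steps), the same change of level shifts the reaction energy by +5.6 kcal/mol in the median, by +2.3 kcal/mol to +8.8 kcal/mol in eight of ten; among those counted, this step lies inside that span. For a further step of this class, its reaction energy at B3LYP-D3(BJ)/def2-SVP plus 5.6 kcal/mol stands for the one at ωB97M-V/def2-TZVP, usually to within 3.3 kcal/mol (how far that span reaches from its median); what the margin covers is the shift's spread among the counted steps, not the error of either level. This step by the rule: -32.2 kcal/mol plus 5.6 kcal/mol comes to -26.6 kcal/mol; the calculation at ωB97M-V/def2-TZVP has -27.8 kcal/mol, a gap of 1.2 kcal/mol, inside the margin.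

How often such an estimate holds was counted on some computed cases of the class; for further cases it may hold less often.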